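The forecaster could see the structures, the bonds that change, the level and the medium. It could see no number of the calculation. I start from the same drawing: `[H]/N=[C:3](\[CH:6]=[N:8]\N)[C:2](C)(N)[CH3:4]>>C[C:2](N)=[CH2:4].N=[C:3]=[CH:6][NH:8]N`.

I read the left side. C2 carries a methyl group, an amino group, the carbon C3 and the methyl carbon C4. C4 holds H4. C3 carries an imino group and is joined to C6. C6 is double-bonded to N8, and N8 carries a further nitrogen. That is my map.

Now the right side. The former H4 now sits on N8, so C4-H4 breaks and N8-H4 forms. C2-C3 breaks too, and the molecule comes apart into two fragments. One fragment holds C2 and C4. The other holds C3, C6, N8 and H4. C2-C4 rises to a double bond. C3-C6 rises to a double bond. C6-N8 drops to a single bond. I count the ring of reacting atoms: C2, C3, C6, N8, H4, C4. Six atoms.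

What would somebody make of this with no computer at hand? The forecaster judged this a retro-ene fragmentation. It reasoned that the amino group on C2 would stabilise the cationic character building there as C2-C3 stretches. It expected the imino nitrogen on C3 to take up the negative character at that end. The forecaster thought N8 would be a moderately basic acceptor of the hydrogen. That should lower the cost of the transfer. The forecaster argued that the step would be clearly endothermic. That should weigh against all the help. It guessed a figure for the barrier from cleavages of this kind with heteroatom help at both ends. It judged that the cyclic geometry would keep the bonding changes balanced. It concluded that the transition state would be central. It also guessed a length for the stretched C2-C3 and a length for the elongated C4-H4.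

Now I leave the guessing and take up the calculation. What follows is electronic energy at ωB97M-V/def2-TZVP on geometries from B3LYP-D3(BJ)/def2-SVP in the gas phase wherever nothing else is named, with each barrier counted from the minimum at the reactant end of the path. I begin with the energy balance of the step. The calculation returns a reaction energy of 39.0 kcal/mol in electronic energy between the minima at the two ends of the path at ωB97M-V/def2-TZVP//B3LYP-D3(BJ)/def2-SVP in the gas phase. Next comes the climb, with a barrier of 71.8 kcal/mol in electronic energy above the minimum at the reactant end of the path at ωB97M-V/def2-TZVP//B3LYP-D3(BJ)/def2-SVP in the gas phase. The blind forecast of 40.0 kcal/mol for the barrier in electronic energy above the minimum at the reactant end of the path at ωB97M-V/def2-TZVP//B3LYP-D3(BJ)/def2-SVP in the gas phase came out 31.8 kcal/mol too low.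

Lengths now, one bond at a time. For the carbon-hydrogen bond I have C4-H4 at 1.10 Å at the reactant end of the path and then C4-H4 at 1.29 Å at the transition state. The forecast of 1.38 Å for C4-H4 came out 0.09 Å too long, which counts as a hit. For the carbon-carbon bond the optimised structures give C2-C3 at 1.55 Å at the reactant end of the path and then C2-C3 at 2.53 Å at the transition state. The forecast of 2.15 Å for C2-C3 came out 0.38 Å too short. The forming bond comes in with N8-H4 at 1.40 Å and then N8-H4 at 1.02 Å at the product end of the path.

I look at the motion next. The vibrations contain a single imaginary frequency of 1022i cm-1. N8-H4 makes up 53% of the stretching of the three forming and breaking bonds in the imaginary mode, C4-H4 makes up 46% of the stretching of the three forming and breaking bonds in the imaginary mode, and C2-C3 makes up 1% of the stretching of the three forming and breaking bonds in the imaginary mode.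

How far has each bond come? Bond orders are Wiberg bond orders in the IAO basis and charges are IAO charges, at B3LYP-D3(BJ)/def2-SVP. The three bonds that form or break show a C4-H4 bond order of 0.54 at the transition state, a C2-C3 bond order of 0.18 and an N8-H4 bond order of 0.37. The bond order of C4-H4 at the transition state, 0.54, is larger than that of C2-C3, 0.18. The remaining bonds of the ring carry a C2-C4 bond order of 1.28 at the transition state, a C3-C6 bond order of 1.53 and a C6-N8 bond order of 1.32.

I check the charges on the moving hydrogen and its two partners. The hydrogen carries 0.12 e on H4 at the reactant end of the path and then 0.18 e on H4 at the transition state. Its old partner has -0.38 e on C4 at the reactant end of the path and then -0.43 e on C4 at the transition state. Its new partner has -0.13 e on N8 at the reactant end of the path and then -0.27 e on N8 at the transition state.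

Now the progress, bond by bond. C4-H4 has made 45% of its change in bond order; N8-H4 has made 42% of its change in bond order; C2-C3 has made 81% of its change in bond order. These changes are less balanced than the forecaster expected. C2-C3 is further along than C4-H4 at the transition state, and at the transition state, N8-H4 is less advanced than C2-C3. Along the path C4-H4 lags behind C2-C3, and along the path C2-C3 changes before N8-H4. Along the path the bonds change in one stage. The three forming and breaking bonds have made 56% of their change in bond order on average at the transition state, and I note a synchronicity of 0.77 at the transition state. As for position, the blind forecast that the transition state would be central holds: this is a central transition state.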